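`COC(=O)C[N+:4](=[CH2:7])[O-:5].FC[C:2]#[CH:3]>>COC(=O)C[N:4]1[CH2:7][CH:3]=[C:2](CF)[O:5]1`

`CC[N+:4](=[CH2:7])[O-:5].FC[C:2]#[CH:3]>>CC[N:4]1[CH2:7][CH:3]=[C:2](CF)[O:5]1`

The pair shown is made of two reactions of a single class: from left to right as drawn, a 1,3-dipolar cycloaddition of a nitrone to an alkyne each time.

The (methoxycarbonyl)methyl member and the ethyl member share one partner, the alkyne with C2 and C3 as its triple-bonded atoms, a fluoromethyl group on C2 and a hydrogen on C3. They also share the nitrone core, in which N4 carries a double bond to the methylene carbon C7, a single bond to O5 and the formal positive charge, with the formal negative charge on O5. On the left-hand side of each reaction stand these two separate molecules; on the right-hand side stands one uncharged molecule with a five-membered ring of N4, C7, C3, C2 and O5. The right-hand side has two bonds that the left-hand side lacks: C7-C3 forms and O5-C2 forms. C7-N4 drops to a single bond, and C3-C2 drops to a double bond. In the (methoxycarbonyl)methyl member, N4 bears a methylene carbon that carries the ester group; in the ethyl member, N4 bears an ethyl group. This group is the one change between the members. It stands directly on N4, an atom whose bonds change, in the nitrone on the left-hand side and in the ring on the right-hand side.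

Lower means more negative or less positive, and a lower member is named only where the two differ by more than 1.0 kcal/mol; both reaction energies are defined alike: the difference between the separate, relaxed molecules of the two sides, with the left-hand side subtracted; at neither level is a structure relaxed again: reactants and products stand as optimised at B3LYP-D3(BJ)/def2-SVP; only the level changes; the reaction energies stay electronic and in the gas phase.

For the reaction energy at B3LYP-D3(BJ)/def2-SVP the calculation returns -57.0 kcal/mol for the (methoxycarbonyl)methyl member and -52.6 kcal/mol for the ethyl member; the difference comes to 4.4 kcal/mol, and the lower value belongs to the (methoxycarbonyl)methyl member.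

The (methoxycarbonyl)methyl member's reaction energy at ωB97M-V/def2-TZVP amounts to -55.8 kcal/mol, the ethyl member's to -52.9 kcal/mol, so that the (methoxycarbonyl)methyl member lies 2.9 kcal/mol lower.

The difference, the ethyl member's reaction energy less the (methoxycarbonyl)methyl member's, is what a formal exchange would cost or give: the ethyl member's reaction forwards together with the (methoxycarbonyl)methyl member's backwards.

The step from B3LYP-D3(BJ)/def2-SVP to ωB97M-V/def2-TZVP changes the reaction energy of the (methoxycarbonyl)methyl member by +1.2 kcal/mol and that of the ethyl member by -0.3 kcal/mol; the difference reads +4.4 kcal/mol at B3LYP-D3(BJ)/def2-SVP and +2.9 kcal/mol at ωB97M-V/def2-TZVP and so changes by 1.5 kcal/mol.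

For 293 pairs from 297 reactions of the class, one reaction energy shifts by 0.9 kcal/mol and a pair's difference by 0.7 kcal/mol (median sizes); in eight pairs out of ten the difference changes by 1.9 kcal/mol at most; 188 pairs can be ranked at B3LYP-D3(BJ)/def2-SVP, and at ωB97M-V/def2-TZVP the ranking is unchanged in 174, reversed in none and lost, as too close, in 14; this pair was itself counted.

In the case of one more pair from this class, carry the difference at B3LYP-D3(BJ)/def2-SVP over unchanged; eight times out of ten the difference at ωB97M-V/def2-TZVP lies within 1.9 kcal/mol of that; in 174 of the 188 ranked pairs the lower member stays the same; one reaction energy alone shifts by 0.9 kcal/mol in the median, more than the 0.7 kcal/mol of a difference but short of double; the counts compare one setting with the other and give no verdict on either level.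

This pair's own difference changes by 1.5 kcal/mol between the two settings, within the rule's 1.9 kcal/mol; the ranking is the same both times: the (methoxycarbonyl)methyl member lies lower at B3LYP-D3(BJ)/def2-SVP and at ωB97M-V/def2-TZVP.

How often such an estimate holds was counted on some computed cases of the class; for further cases it may hold less often.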